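Start with what sits at the reacting atoms in `COC(=O)[c:6]1c(=O)o[cH:9][cH:4][cH:5]1.C[Se][CH:8]=[CH2:1]>>COC(=O)[C@@:6]12C(=O)O[C@@H:9]([CH:4]=[CH:5]1)[C@H:8]([Se]C)[CH2:1]2`. In the pyrone ring, C6 carries a methyl ester group and is also bonded to the ring carbonyl carbon, which puts two carbonyl groups directly on this one carbon. C5, its other ring neighbour, carries one hydrogen. The other reacting ring carbon, C9, carries one hydrogen and is bonded to the ring oxygen. Its carbon neighbour, C4, also carries one hydrogen. The second molecule is a vinyl group on selenium. C8 carries one hydrogen and the selenium atom, which in turn bears a methyl group, and C1 is a bare methylene end with two hydrogens.

As drawn, from left to right, this step is a Diels-Alder reaction of a 2-pyrone with an alkene.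

Reading across the arrow, two bonds form, C6-C1 and C9-C8, and no bond breaks. The methylene end C1 goes to the ester-bearing carbon C6, and the selenium-bearing C8 goes to C9, the carbon on the ring oxygen. The double bonds then shift. In the pyrone ring, C6-C5 and C4-C9 each drop to a single bond, and C5-C4 rises to a double bond. In the alkene, C1-C8 drops to a single bond.

Now the product, atom by atom. C6 has four carbon neighbours: the ester carbon, the ring carbonyl carbon, C5 and C1. It bears no hydrogen. C9 keeps its hydrogen and its oxygen, and its carbon neighbours are now C4 and C8. C8 keeps the selenium group and its hydrogen, and stands between C9 and C1. C1 is now a methylene group between C6 and C8. The atoms C6, C5, C4, C9, C8 and C1 make a new six-membered carbon ring, with C5-C4 as its one double bond. The ring carbonyl carbon and the ring oxygen stay in place and link C6 to C9. The product is a bicycle with C6 and C9 as its bridgeheads, and the ester and the selenium group both come through intact.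

How far a bond has come means the share that it has made of its change in Wiberg bond order between the path's two ends; energies are electronic, at B3LYP-D3(BJ)/def2-SVP, in the gas phase, counted from the complex of the two partners. The step has a barrier of 24.9 kcal/mol and a reaction energy of -16.8 kcal/mol. At the saddle point C6-C1 measures 2.22 Å (bond order 0.38) and C9-C8 measures 2.14 Å (bond order 0.42). 41%: so far, on the mean, the two forming bonds have come at the saddle point; over 181 steps of the class, computed alike, the median is 40%, and the middle eight tenths run from 37% to 43%: this step lies inside that span. Halved at the median of their reaction energies, -14.4 kcal/mol, these steps show a median of 40% at the saddle points of the more downhill half and of 41% in the other half: within a point of each other: in this class the two halves do not part; this step is of the more downhill half. Its class beside two others computed alike, in the order of their median reaction energies; each gives that median and the median of how far the bonds have come at the saddle points: 86 steps of the kind a gas-phase insertion of a singlet carbene into the O-H bond of a single alcohol molecule: -65.5 kcal/mol, 48%; this step's own class, 181 steps: -14.4 kcal/mol, 40%; 35 steps of the kind a 1,5-shift of an acyl group from oxygen to nitrogen: -6.4 kcal/mol, 37%. Within 3 points of the median of this step's class: there lie eight of ten or more of its steps, and so much a next step of the class has to allow for. This step's reaction energy is better taken from ωB97M-V/def2-TZVP, which on the same geometries gives -24.1 kcal/mol. At ωB97M-V/def2-TZVP the median reaction energy for this step's class would be about -21 kcal/mol in place of -14.4 kcal/mol.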